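`C[C:1](=O)[N:6](C)N[C:3](O)=[O:9]`

Student: How does the acetyl group in this molecule get from nitrogen to oxygen, and what happens to the bonds on the way?

Tutor: Look at the ring of four atoms in which everything happens: C1, N6, C3 and O9. In the reactant `C[C:1](=O)[N:6](C)N[C:3](O)=[O:9]`, C1 is the carbonyl carbon of the acetyl group and it is bonded to N6, the nitrogen that carries a methyl group. N6 is linked through the second nitrogen to C3, the carbon of the carbamic acid group, and O9 is the doubly bonded oxygen on C3. In the product `C[C:1](=O)[O:9][C:3]1(O)N[N:6]1C`, the acetyl carbon sits on O9, and N6, the second nitrogen and C3 make up a ring of three atoms.

Reading the two structures side by side gives the list of changes. N6-C3 forms. C1-O9 forms as well. N6-C1 breaks. C3-O9 drops to a single bond. So the acetyl group leaves one corner of the four-membered ring and arrives at the opposite corner, while the small ring closes.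

That leaves several things open. Where do the atoms stand, and what is the energy, at the start of the stretch in which the bonds change? Where on that stretch does the transition state lie? Which of the changes has come further there? How high is the barrier?

Two conventions come in here. For the energies, the level is B3LYP-D3(BJ)/def2-SVP in the gas phase and the energies are given in electronic energy, unless something else is named; a barrier is counted from the minimum at the reactant end of the path. For the bonds, the bond orders are of Wiberg's kind, in the IAO basis.

Now walk along the path from the reactant end. Keep your eye on the two distances that must close, from N6 to C3 and from C1 to O9, and on the amide bond that must open. The calculation gives that at 1% of the stretch of the path in which the bonds change the electronic energy at B3LYP-D3(BJ)/def2-SVP in the gas phase is 36.2 kcal/mol above the minimum at the reactant end of the path, with N6-C3 at 2.06 Å (bond order 0.08), C1-O9 at 2.52 Å (0.01), N6-C1 at 1.42 Å (1.05).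

Next, look for the top of the path. According to the calculation, the transition state comes at 35% of the stretch of the path in which the bonds change, and judged by how far the bond changes have come, the transition state is central. How do the changes compare at that place? There, at the transition state, C1-O9 is less advanced than N6-C3, and N6-C3 is further along than N6-C1 at the transition state. Does the path pause anywhere between its ends? The calculation finds that the path runs in one stage.

How high is the top? The calculation gives a 73.2 kcal/mol barrier in electronic energy above the minimum at the reactant end of the path at B3LYP-D3(BJ)/def2-SVP in the gas phase. With the second method on the same geometries it gives a 69.5 kcal/mol barrier in electronic energy above the minimum at the reactant end of the path at ωB97M-V/def2-TZVP//B3LYP-D3(BJ)/def2-SVP in the gas phase.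

Finally, move on toward the product end and look once again at the same three bonds, now with the acetyl carbon beside its new oxygen neighbour. The calculation gives that at 75% of the stretch of the path in which the bonds change the electronic energy at B3LYP-D3(BJ)/def2-SVP in the gas phase is 56.1 kcal/mol above the minimum at the reactant end of the path, with N6-C3 at 1.43 Å (bond order 0.92), C1-O9 at 1.41 Å (0.89), N6-C1 at 2.42 Å (0.05).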